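`[Br-:5].C1CC1[CH2:3][Br:8]`

Start with what is drawn. The substrate `C1CC1[CH2:3][Br:8]` has a methylene carbon, C3, that carries two hydrogens, the bromine Br8 and a three-membered carbon ring. The other reactant is a free bromide ion, Br5. In the step `[Br-:5].C1CC1[CH2:3][Br:8]>>C1CC1[CH2:3][Br:5].[Br-:8]` the bond Br5-C3 forms and the bond C3-Br8 breaks. What comes out is the same bromide as went in, with the two bromine labels exchanged.

From the structures one would expect no net change in energy, since the forecaster reasoned that incoming and leaving group are the same element. For the height of the climb, the forecaster reasoned that a primary carbon with two hydrogens should be open to attack from the rear. It thought that the small ring might help a little through its bent bonds, and that it should take up little room. The forecaster judged bromide to be both a soft nucleophile and a good leaving group. It reasoned that the anion should be only moderately stabilised in a polar aprotic continuum, so that the climb should be like that of an ordinary primary bromide or slightly below it.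

Now the energies need a convention: barriers are counted from the separated molecules; the geometries were optimised in that medium too; unless something else is named they are given in electronic energy, in a conductor-like polarizable continuum model of acetonitrile, at ωB97M-V/def2-TZVP//B3LYP-D3(BJ)/ma-def2-SVP (with p functions on hydrogen). For the saddle point the calculation gives a barrier in electronic energy above the separated molecules at ωB97M-V/def2-TZVP//B3LYP-D3(BJ)/ma-def2-SVP (with p functions on hydrogen) in a conductor-like polarizable continuum model of acetonitrile that comes to 17.0 kcal/mol. On the height of the climb, the blind forecast of 17.0 kcal/mol for the barrier in electronic energy above the separated molecules at ωB97M-V/def2-TZVP//B3LYP-D3(BJ)/ma-def2-SVP (with p functions on hydrogen) in a conductor-like polarizable continuum model of acetonitrile was exactly right, which counts as a hit. The blind forecast of 0.0 kcal/mol for the reaction energy in electronic energy between the separate, relaxed molecules of the two sides at ωB97M-V/def2-TZVP//B3LYP-D3(BJ)/ma-def2-SVP (with p functions on hydrogen) in a conductor-like polarizable continuum model of acetonitrile was exactly right, which counts as a hit.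

That figure is one of several for the same saddle point. Zero-point energy is the vibrational energy that a molecule keeps even in its lowest state. With it included one finds a barrier in electronic energy with zero-point energy above the separated molecules at ωB97M-V/def2-TZVP//B3LYP-D3(BJ)/ma-def2-SVP (with p functions on hydrogen) in a conductor-like polarizable continuum model of acetonitrile that comes to 16.2 kcal/mol. The thermal terms then lead to a barrier in enthalpy above the separated molecules at ωB97M-V/def2-TZVP//B3LYP-D3(BJ)/ma-def2-SVP (with p functions on hydrogen) in a conductor-like polarizable continuum model of acetonitrile that comes to 16.1 kcal/mol. The next kind is the free energy, where going from electronic energy to free energy (harmonic, 1 atm) at B3LYP-D3(BJ)/ma-def2-SVP (with p functions on hydrogen) in a conductor-like polarizable continuum model of acetonitrile raises the barrier, counted from the separated molecules, by 5.7 kcal/mol. Treating the soft vibrations differently yields a barrier in free energy (low modes after Grimme, 1 atm) above the separated molecules at ωB97M-V/def2-TZVP//B3LYP-D3(BJ)/ma-def2-SVP (with p functions on hydrogen) in a conductor-like polarizable continuum model of acetonitrile that comes to 23.2 kcal/mol. Changing the standard state as well leaves a barrier in free energy (low modes after Grimme, 1 M) above the separated molecules at ωB97M-V/def2-TZVP//B3LYP-D3(BJ)/ma-def2-SVP (with p functions on hydrogen) in a conductor-like polarizable continuum model of acetonitrile that comes to 21.3 kcal/mol.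

The method is the next thing to vary: on the geometries optimised at B3LYP-D3(BJ)/ma-def2-SVP (with p functions on hydrogen), the saddle point's and those of the minima on both sides, the barrier in electronic energy above the separated molecules in a conductor-like polarizable continuum model of acetonitrile comes to 12.2 kcal/mol at B3LYP-D3(BJ)/ma-def2-SVP (with p functions on hydrogen), 11.7 kcal/mol at B3LYP-D3(BJ)/def2-TZVP, 17.1 kcal/mol at M06-2X/def2-TZVP and 17.0 kcal/mol at ωB97M-V/def2-TZVP. The surroundings come at the end of the list. For the medium of the geometries, going from the gas phase to a conductor-like polarizable continuum model of acetonitrile at B3LYP-D3(BJ)/ma-def2-SVP (with p functions on hydrogen), both on the geometries optimised in a conductor-like polarizable continuum model of acetonitrile, in electronic energy, raises the barrier, counted from the separated molecules, by 12.4 kcal/mol. For the two other media, going from the gas phase to a conductor-like polarizable continuum model of dichloromethane at B3LYP-D3(BJ)/ma-def2-SVP (with p functions on hydrogen), both on the geometries optimised in a conductor-like polarizable continuum model of acetonitrile, in electronic energy, raises the barrier, counted from the separated molecules, by 11.5 kcal/mol, and going from the gas phase to a conductor-like polarizable continuum model of water at B3LYP-D3(BJ)/ma-def2-SVP (with p functions on hydrogen), both on the geometries optimised in a conductor-like polarizable continuum model of acetonitrile, in electronic energy, raises the barrier, counted from the separated molecules, by 12.6 kcal/mol.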